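What sits on the reacting atoms in `C[C:9](C)=[N:3]/[CH:4]=[CH:6]\N>>C[C:9]1(C)[N:3]=[CH:4][CH:6]1N`? Two methyl groups stand on C9, and an amino group stands on C6. This step is classed by the bonds that change in it: a carbon-carbon bond forms, a carbon-nitrogen single bond becomes a double bond, a carbon-carbon double bond becomes a single bond and a carbon-nitrogen double bond becomes a single bond; the other members are steps that start from one molecule, taken from a public data set and computed anew, that share this pattern. The class takes in which changing bonds share an atom and leaves out all else in a structure; in size the members go up to 10 non-hydrogen atoms.

Now take the reactant atom by atom. It is one open chain, and its backbone runs C9, N3, C4, C6, with the amino group at the C6 end. How are these atoms joined? C9 is double-bonded to N3, N3 is single-bonded to C4, and C4 is double-bonded to C6. C4 and C6 each carry one hydrogen, and N3 carries none. The drawing places N3 and the amino group cis across the C4-C6 double bond. Which atoms meet? The two ends of the backbone meet: C9-C6 forms. C4-C6 drops to a single bond, C4-N3 rises to a double bond, and C9-N3 drops to a single bond. At the saddle point the reacting atoms form a ring of four atoms. What is new in the product `C[C:9]1(C)[N:3]=[CH:4][CH:6]1N`? A four-membered ring is new, with C9 bearing two methyl groups as a ring carbon, C6 bearing the amino group and a hydrogen, and C4 bearing a hydrogen.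

Both barriers are electronic energies in the gas phase, counted from the minimum at the reactant end of the path, on geometries from B3LYP-D3(BJ)/def2-SVP. This step's barrier is 52.3 kcal/mol at B3LYP-D3(BJ)/def2-SVP and 53.4 kcal/mol at ωB97M-V/def2-TZVP: it moves by +1.1 kcal/mol. The 289 steps of its class computed alike show -0.8 kcal/mol in the median for that change, eight of ten between -3.4 kcal/mol and +0.7 kcal/mol: this step lies over the upper end of that span. The class's median move, -0.8 kcal/mol, is smaller than the allowance, so it is the allowance that counts; take the barrier at B3LYP-D3(BJ)/def2-SVP of a next step computed alike and add the median of its class; the barrier at ωB97M-V/def2-TZVP should lie within 2.6 kcal/mol of that: eight of ten or more of the counted steps lay inside. With nothing added this step's barrier at B3LYP-D3(BJ)/def2-SVP lies 1.1 kcal/mol from the one at ωB97M-V/def2-TZVP; the class's median brings it to 51.5 kcal/mol, which is 1.9 kcal/mol off: within the allowance; on this step the median added makes the miss larger, not smaller; the allowance is the greater distance from the median to an end of the span, so a step past the end nearer the median may still lie within it. The 289 steps counted include this step.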